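`CC1(C)[C@@H](C=O)[C@H:8]2[CH:6]=[N:5][C@@H:2]1[N:7]=[N:9]2`

A: Start with the two bridgehead carbons of the drawn bicycle. C2 carries the imine nitrogen N5 and the azo nitrogen N7, and it stands next to the carbon with the two methyl groups. C8 carries the azo nitrogen N9 and the imine carbon C6, and it stands next to the carbon with the formyl group.

B: So two bridges run between C2 and C8?

A: Three. One is the azo pair N7 and N9, one is the imine pair N5 and C6, and the third is the pair of carbons with the methyl groups and the formyl group.

B: Show me the step as drawn.

A: It runs `CC1(C)[C@@H](C=O)[C@H:8]2[CH:6]=[N:5][C@@H:2]1[N:7]=[N:9]2>>CC1(C)[C@@H](C=O)[CH:8]=[CH:6][N:5]=[CH:2]1.[N:9]#[N:7]`. As drawn, from left to right, this step is a retro-Diels-Alder loss of dinitrogen from the bicyclic adduct of an azine and an alkene.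

B: Which bonds change?

A: C8-N9 and N7-C2 break, and N9-N7 leaves as dinitrogen with a triple bond. In the ring that stays, C8-C6 and C2-N5 rise to double bonds, and N5-C6 drops to a single bond.

B: Does the formyl group take part?

A: None of its bonds changes as drawn, and the same goes for the two methyl groups.

B: What would one expect from the structures alone, with no calculation at hand?

A: The forecaster reasoned that the very strong bond of the expelled dinitrogen would carry the step strongly downhill. It concluded that the transition state should come early.

B: Would the two breaking bonds behave alike?

A: The forecaster thought they would differ. It assumed that C2 would act as an aminal-type carbon. It argued that the lone pair on N5 could feed into the lengthening N7-C2 bond. It thought C8-N9 would get only allylic-type help. It expected N7-C2 to lengthen before C8-N9.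

B: Would that open the way to an intermediate?

A: The forecaster pictured one concerted motion with no intermediate and no second stage.

B: And the height of the barrier?

A: The forecaster reasoned that conjugation in the forming ring would lower the barrier. It also reasoned that stretching two bonds to heteroatoms at once would keep the barrier above zero.

B: Then let us turn to the calculation. What are its terms?

A: For the energies, barriers are counted from the minimum at the reactant end of the path; unless something else is named they are given in electronic energy, in the gas phase, at B3LYP-D3(BJ)/def2-SVP. For the bonds, bond orders are Wiberg bond orders in the IAO basis and charges are IAO charges.

B: Where on the path does the transition state lie?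

A: The transition state lies at 26% of the stretch of the path in which the bonds change. The blind forecast that the transition state would be early holds: judged by how far the bond changes have come, the transition state is early.

B: How high is it?

A: The climb comes out as a 7.4 kcal/mol barrier in electronic energy above the minimum at the reactant end of the path at B3LYP-D3(BJ)/def2-SVP in the gas phase. Beside it stands a 10.5 kcal/mol barrier in electronic energy above the minimum at the reactant end of the path at ωB97M-V/def2-TZVP//B3LYP-D3(BJ)/def2-SVP in the gas phase. On the height, the blind forecast of 27.0 kcal/mol for the barrier in electronic energy above the minimum at the reactant end of the path at B3LYP-D3(BJ)/def2-SVP in the gas phase came out 19.6 kcal/mol too high.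

B: What should we look at in the molecule on the way?

A: The two bonds to the azo nitrogens carry the story. At 25% of the stretch of the path in which the bonds change the electronic energy at B3LYP-D3(BJ)/def2-SVP in the gas phase is 7.3 kcal/mol above the minimum at the reactant end of the path, with C8-N9 at 1.87 Å (bond order 0.56), N7-C2 at 1.75 Å (0.63).

B: Do they change together or one after the other?

A: Take each bond by itself: C8-N9 reaches half of its change at 31% of the stretch of the path in which the bonds change, and N7-C2 reaches half of its change at 36% of that stretch. The blind forecast that N7-C2 would change before C8-N9 along the path has the numbers leaning against it: they put C8-N9 ahead, though not by enough on every measure for a firm call.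

B: And the profile as a whole?

A: Now its shape: the forecast that the path would run in one stage holds: the path has a single stage.

B: What is there to see at the far side of the stretch?

A: The same two bonds again, with the azo pair now standing off from C2 and C8. At 99% of the stretch of the path in which the bonds change the electronic energy at B3LYP-D3(BJ)/def2-SVP in the gas phase is 20.8 kcal/mol below the minimum at the reactant end of the path, with C8-N9 at 2.58 Å (bond order 0.04), N7-C2 at 2.48 Å (0.05). At 99% of that stretch the path is not yet at its end: the energy there lies 12.8 kcal/mol above the minimum at the product end of the path. The calculation gives a -33.6 kcal/mol reaction energy in electronic energy between the minima at the two ends of the path at B3LYP-D3(BJ)/def2-SVP in the gas phase.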